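In `CCC(=O)[C@H]1C[N:7]([Si:4](C)(C)C)[C:5]1=[O:3]>>CCC(=O)[C@H]1C[N:7]=[C:5]1[O:3][Si:4](C)(C)C`, Si4-O3 forms and Si4-N7 breaks. The silyl group with its three methyl groups leaves N7, a member of the four-membered ring, and comes to rest on O3, the oxygen attached to C5. N7-C5 rises to a double bond and C5-O3 drops to a single bond, while the ketone side chain on the ring is drawn alike on both sides. The ring stays four-membered in both drawings, and O3 ends up between C5 and Si4. The step drawn here, read from left to right, is a 1,3-shift of a silyl group from nitrogen to oxygen. The saddle point and the minima on both sides were optimised at B3LYP-D3(BJ)/def2-SVP; every other level named below is a single point on those structures. How high is the saddle point, how far does that number differ from one level to another, and what does each level give for the reaction energy? Unless the sentence names something else, read every energy as electronic energy at B3LYP-D3(BJ)/def2-SVP in the gas phase and every barrier as measured from the reactant at its lowest located minimum. For the level of the geometries themselves, the calculation gives a 41.4 kcal/mol barrier at B3LYP-D3(BJ)/def2-SVP in the gas phase, in electronic energy, above the reactant at its lowest located minimum, and a 14.4 kcal/mol reaction energy at B3LYP-D3(BJ)/def2-SVP in the gas phase, in electronic energy, between the reactant and the product, each at its lowest located minimum. The next single point swaps the basis set alone and returns a 39.9 kcal/mol barrier at B3LYP-D3(BJ)/6-31G(d)//B3LYP-D3(BJ)/def2-SVP in the gas phase, in electronic energy, above the reactant at its lowest located minimum, paired with a 12.6 kcal/mol reaction energy at B3LYP-D3(BJ)/6-31G(d)//B3LYP-D3(BJ)/def2-SVP in the gas phase, in electronic energy, between the reactant and the product, each at its lowest located minimum. How far does this barrier lie from the first one? From B3LYP-D3(BJ)/def2-SVP to B3LYP-D3(BJ)/6-31G(d)//B3LYP-D3(BJ)/def2-SVP the barrier, counted from the reactant at its lowest located minimum, falls by 1.5 kcal/mol; both barriers are in electronic energy in the gas phase. Another single point on that basis set, with the dispersion term left out, yields a 38.8 kcal/mol barrier at B3LYP/6-31G(d)//B3LYP-D3(BJ)/def2-SVP in the gas phase, in electronic energy, above the reactant at its lowest located minimum, beside an 11.2 kcal/mol reaction energy at B3LYP/6-31G(d)//B3LYP-D3(BJ)/def2-SVP in the gas phase, in electronic energy, between the reactant and the product, each at its lowest located minimum. From B3LYP-D3(BJ)/def2-SVP to B3LYP/6-31G(d)//B3LYP-D3(BJ)/def2-SVP the barrier, counted from the reactant at its lowest located minimum, falls by 2.6 kcal/mol; both barriers are in electronic energy in the gas phase. A different functional on the same basis set gives a 38.3 kcal/mol barrier at M06-2X/6-31G(d)//B3LYP-D3(BJ)/def2-SVP in the gas phase, in electronic energy, above the reactant at its lowest located minimum, along with a 9.8 kcal/mol reaction energy at M06-2X/6-31G(d)//B3LYP-D3(BJ)/def2-SVP in the gas phase, in electronic energy, between the reactant and the product, each at its lowest located minimum. What is the distance from the first barrier now? From B3LYP-D3(BJ)/def2-SVP to M06-2X/6-31G(d)//B3LYP-D3(BJ)/def2-SVP the barrier, counted from the reactant at its lowest located minimum, falls by 3.1 kcal/mol; both barriers are in electronic energy in the gas phase. That functional on a second basis set gives a 38.7 kcal/mol barrier at M06-2X/def2-TZVP//B3LYP-D3(BJ)/def2-SVP in the gas phase, in electronic energy, above the reactant at its lowest located minimum, next to an 8.9 kcal/mol reaction energy at M06-2X/def2-TZVP//B3LYP-D3(BJ)/def2-SVP in the gas phase, in electronic energy, between the reactant and the product, each at its lowest located minimum. From B3LYP-D3(BJ)/def2-SVP to M06-2X/def2-TZVP//B3LYP-D3(BJ)/def2-SVP the barrier, counted from the reactant at its lowest located minimum, falls by 2.7 kcal/mol; both barriers are in electronic energy in the gas phase. The final single point keeps this basis set and takes up yet another functional, which gives a 37.2 kcal/mol barrier at ωB97M-V/def2-TZVP//B3LYP-D3(BJ)/def2-SVP in the gas phase, in electronic energy, above the reactant at its lowest located minimum, with a 10.1 kcal/mol reaction energy at ωB97M-V/def2-TZVP//B3LYP-D3(BJ)/def2-SVP in the gas phase, in electronic energy, between the reactant and the product, each at its lowest located minimum. From B3LYP-D3(BJ)/def2-SVP to ωB97M-V/def2-TZVP//B3LYP-D3(BJ)/def2-SVP the barrier, counted from the reactant at its lowest located minimum, falls by 4.2 kcal/mol; both barriers are in electronic energy in the gas phase.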